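How high is the barrier that holds this ring in its chair? The case is `C(C)OC(=O)c1c2c(CN(CC2)C(C)=O)sc1[NH:7][C:3](=O)[N:9]1[CH2:2][CH2:8][NH:5][CH2:4][CH2:6]1`. What happens here is a piperazine ring passing out of its chair. The ring atoms run C2-C8-N5-C4-C6-N9, with the nitrogens N5 and N9 facing each other across the ring. The neural network potential OrbMol v2 yielded both energies and geometries. At N9 the ring carries the carbonyl carbon C3, which also holds N7, and this urea leads on to a thiophene. That thiophene bears an ethyl ester on the neighbouring carbon and is fused to a further ring whose nitrogen holds an acetyl group. The ester, the thiophene and the acetyl group all lie beyond C3, on the far side from N5, and N5 itself carries H5 beside its ring bonds.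

The drawing leaves several matters open. Which way does H5 point in the starting chair? Which form does the ring reach when it folds? Does N5 keep its geometry along the path, and does the urea turn about C3-N9 at the top? How much energy does the crossing take, where does the folded form lie, and what does the return cost?

The potential aims to copy ωB97M-V in def2-TZVPD. The two minima are a chair and a boat-like form. The chair is the one in which H5 on N5 is axial. At the saddle point the total of the bond angles around N5 comes to 330°; it is about 330° in the chair and about 330° in the boat-like form. The twist about C3-N9 (zero when flat) is about 0° in the transition structure. Gas-phase electronic energy is meant, counted from the starting form. The path out of the starting form crosses a 5.7 kcal/mol barrier. A single initial conformer lies behind the barrier. The second minimum sits 3.2 kcal/mol above the first. From there the ring faces a barrier of 2.5 kcal/mol for the way back. Other ways out of this chair, and the other chair, were not computed.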